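What actually happens, bond by bond, when this thiol meets this carbonyl oxide?

Let us begin with the drawing: `C[C:9](C)=[O+:4][O-:6].Brc1ccc(C[SH:3])cc1>>C[C:9](C)([O:4][OH:6])[S:3]Cc1ccc(Br)cc1`. On the left stands the carbonyl oxide `C[C:9](C)=[O+:4][O-:6]`. C9 carries two methyl groups and is double-bonded to O4; O4 bears a formal positive charge and is joined to O6, which bears a formal negative charge. Beside it stands the thiol `[SH:3]Cc1ccc(Br)cc1`. S3 carries H3 and a methylene group, and that methylene group leads to a benzene ring with a bromine atom on it. On the right stands one molecule, `C[C:9](C)([O:4][OH:6])[S:3]Cc1ccc(Br)cc1`. C9 still has its two methyl groups, and now it also carries S3 and O4; O4 is joined to O6, and O6 carries the former H3.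

Comparing the two sides gives the list of changes. Two bonds form, C9-S3 and O6-H3, and one breaks, S3-H3. C9-O4 drops to a single bond. So H3 moves from S3 to O6, and S3 ends up on C9. The ring and its bromine atom carry no drawn change, and the methyl groups carry none either.

As drawn, from left to right, this step is an addition of the S-H bond of a single thiol molecule across a carbonyl oxide, computed in the gas phase.

The drawing alone leaves open where the transition state lies and how the three bonds share out their change in time. Two conventions before we walk the path. Unless something else is named, an energy here is an electronic energy at B3LYP-D3(BJ)/def2-SVP in the gas phase and a barrier is counted from the complex of the two partners. Also, by bond order is meant the Wiberg bond order in the IAO basis. The path has a single stage.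

Start with the atoms S3, H3, O6 and C9. 3% into the stretch of the path in which the bonds change, the electronic energy at B3LYP-D3(BJ)/def2-SVP in the gas phase stands at 3.5 kcal/mol above the complex of the two partners; C9-S3 is 2.93 Å long (bond order 0.07), O6-H3 is 1.74 Å long (0.13), S3-H3 is 1.39 Å long (0.85).

Where on this path does the transition state lie? The transition state lies at 23% of the stretch of the path in which the bonds change. The climb to that saddle point is a barrier that comes to 6.3 kcal/mol above the complex of the two partners, in electronic energy at B3LYP-D3(BJ)/def2-SVP in the gas phase. Beside it stands a barrier that comes to 8.1 kcal/mol above the complex of the two partners, in electronic energy at ωB97M-V/def2-TZVP//B3LYP-D3(BJ)/def2-SVP in the gas phase. How far have the three forming and breaking bonds come at that point? The three forming and breaking bonds have made 31% of their change in bond order at the transition state, on average: by that measure (under 40% early, over 60% late) it is early; where it lies on the way, in per cent of the stretch, is another measure.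

Now to H3, the atom that passes from S3 to O6. Do O6-H3 and S3-H3 change together, or one after the other? Along the path O6-H3 and S3-H3 change together. At the transition state, O6-H3 and S3-H3 are about equally far along. And where along the stretch does C9-S3 make its change? C9-S3 reaches half of its change at 38% of the stretch of the path in which the bonds change.

Look once more at C9-S3, O6-H3 and S3-H3. 50% into the stretch of the path in which the bonds change, the electronic energy at B3LYP-D3(BJ)/def2-SVP in the gas phase stands at 1.6 kcal/mol below the complex of the two partners; C9-S3 is 2.50 Å long (bond order 0.57), O6-H3 is 1.02 Å long (0.70), S3-H3 is 2.04 Å long (0.19). At 50% of that stretch the path is not yet at its end: the energy there lies 24.2 kcal/mol above the minimum at the product end of the path. The calculation gives a -25.8 kcal/mol reaction energy between the minima at the two ends of the path, in electronic energy at B3LYP-D3(BJ)/def2-SVP in the gas phase.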